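`Fc1c(F)c(F)c(/[CH:4]=[CH:3]/[CH2:9][B:8](F)F)c(F)c1F`

The bond B8-C4 has to form and the bond B8-C9 has to break in the reaction `Fc1c(F)c(F)c(/[CH:4]=[CH:3]/[CH2:9][B:8](F)F)c(F)c1F>>Fc1c(F)c(F)c([C@H:4]([B:8](F)F)[CH:3]=[CH2:9])c(F)c1F`. The step drawn here, read from left to right, is a 1,3-borotropic shift of an allylboron compound.

What is the molecule on the left? It has a chain of three carbons, C4, C3 and C9, with a benzene ring at one end and boron at the other. The ring carries five fluorines, and its sixth position is joined to C4. C4 also bears one hydrogen and is double-bonded to C3, which bears one hydrogen too; this double bond is drawn trans. C9 is a methylene carbon joined to C3 and to B8. B8 bears two fluorines, and C9 is its third partner.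

What is the molecule on the right? Here B8 and its two fluorines stand on C4, at the ring end of the chain. C4 now has four different partners: a hydrogen, the ring, B8 and C3. It is a stereocentre, drawn as one enantiomer. C3 bears one hydrogen and is double-bonded to C9, and C9 is a methylene end with two hydrogens and no boron.

Which changes link the two sides? B8-C4 is the new bond, and B8-C9 is lost, as B8 passes from C9 to C4. C9-C3 rises to a double bond. C3-C4 drops to a single bond.

Reaction energies are differences between the reactant and the product, each at its lowest located minimum; electronic energies in the gas phase are used throughout; the two levels differ in how the energy is computed, not in the structures: the geometries are those of B3LYP-D3(BJ)/def2-SVP. This step's reaction energy reads 6.8 kcal/mol at B3LYP/def2-SVP and 4.9 kcal/mol at B3LYP-D3(BJ)/def2-SVP; the shift is -1.9 kcal/mol. For this class (211 counted steps), the same change of level shifts the reaction energy by -1.9 kcal/mol in the median, by -2.9 kcal/mol to -0.8 kcal/mol in eight of ten; among those counted, this step lies inside that span. As to a further step of the class, the estimate of the reaction energy at B3LYP-D3(BJ)/def2-SVP is the value at B3LYP/def2-SVP less 1.9 kcal/mol, give or take 1.1 kcal/mol (how far that span reaches from its median); such a margin covers the move from one level to the other and says nothing of the error left at the second. On this step 6.8 kcal/mol less 1.9 kcal/mol gives 4.9 kcal/mol, which is the value computed at B3LYP-D3(BJ)/def2-SVP to the tenth.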